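Which groups sit on the reacting atoms of this step, `COC(=O)CC[C@H:1]([CH3:3])[N+:4](C)(C)[O-:5]>>COC(=O)CC[CH:1]=[CH2:3].C[N:4](C)[OH:5]`?

The step drawn here, read from left to right, is a Cope elimination.

C1 is a stereocentre. It carries one hydrogen, the methyl carbon C3, the nitrogen N4, and a chain of two methylene groups that ends in the methyl ester group. N4 bears a formal positive charge and two methyl groups besides C1 and O5. O5 bears the formal negative charge and is bonded to N4 alone, and the reactant is a tertiary amine oxide. H3 is one of the three hydrogens on C3.

Which bonds change? O5 takes H3 from C3: H3-O5 forms, H3-C3 breaks, and C1-N4 breaks.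

What is new in the products? C3-C1 rises to a double bond, and the ester `[CH2:3]=[CH:1]CCC(=O)OC` now ends in an alkene, with C1 bearing one hydrogen and C3 a methylene end. N4 and O5 leave as the neutral hydroxylamine `C[N:4](C)[OH:5]`, with the former H3 on O5.

Electronic energies in the gas phase, barriers from the reactant at its lowest located minimum; both levels on geometries from B3LYP-D3(BJ)/def2-SVP. Between B3LYP-D3(BJ)/def2-SVP and ωB97M-V/def2-TZVP this step's barrier moves by +6.8 kcal/mol: from 19.6 kcal/mol to 26.4 kcal/mol. The moves of 81 steps computed alike in its class have the median +9.1 kcal/mol; eight of ten of those steps lie between +4.9 kcal/mol and +12.0 kcal/mol: this step lies inside that span. Take the barrier at B3LYP-D3(BJ)/def2-SVP of a next step computed alike and add the median of its class; the barrier at ωB97M-V/def2-TZVP should lie within 4.2 kcal/mol of that: for eight of ten or more of the counted steps the allowance was enough. By themselves this step's two barriers differ by 6.8 kcal/mol; the median puts the sum at 28.7 kcal/mol, a distance of 2.3 kcal/mol: within the allowance. This step does not belong to the 81 steps counted.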